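`N#Cc1ccc([N:9]=[N+:3]=[N-:6])cc1.C[C:7](CC#N)=[CH2:8]`

Notes on this azide step, for later.

N9 of the azide carries the aryl ring, and that ring has a cyano group in the para position. N3 is the middle nitrogen and N6 the bare terminal one. On the alkene, C7 carries a methyl and a cyanomethyl group, while C8 is a plain methylene end. Written out, the step is `N#Cc1ccc([N:9]=[N+:3]=[N-:6])cc1.C[C:7](CC#N)=[CH2:8]>>C[C@@:7]1(CC#N)[N:6]=[N:3][N:9](c2ccc(C#N)cc2)[CH2:8]1`. As drawn, from left to right, this step is a 1,3-dipolar cycloaddition of an azide to an alkene. Two bonds form: N9-C8 and N6-C7. C8-C7 drops to a single bond, and so does N9-N3. The product has a five-membered ring of C7, N6, N3, N9 and C8.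

From the structures alone, the forecaster reasoned that the cyano group would pull electron density out of the azide. That should make the azide a better electrophile toward the alkene. The forecaster expected the alkene to be somewhat nucleophilic. Bending the linear dipole and pyramidalizing the alkene should cost energy before the new sigma bonds pay back. The forecaster concluded that the barrier would sit a little below that of an unactivated aryl azide with a simple terminal alkene. For the overall step, the forecaster reasoned that swapping the carbon-carbon pi bond and part of the azide's pi system for two sigma bonds would release energy. It thought the new quaternary carbon at C7 and the lost conjugation between aryl ring and azide would temper that gain.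

Now the height of the climb. Unless something else is named, an energy here is an electronic energy at ωB97M-V/def2-TZVP on geometries from B3LYP-D3(BJ)/def2-SVP in the gas phase and a barrier is counted from the separated molecules. The calculation gives a barrier of 19.2 kcal/mol at ωB97M-V/def2-TZVP//B3LYP-D3(BJ)/def2-SVP in the gas phase, in electronic energy, above the separated molecules. The blind forecast of 18.0 kcal/mol for the barrier in electronic energy above the separated molecules at ωB97M-V/def2-TZVP//B3LYP-D3(BJ)/def2-SVP in the gas phase turned out 1.2 kcal/mol too low, which counts as a hit.

The same saddle point carries other numbers, depending on the kind of energy. With zero-point energy the step shows a barrier of 20.1 kcal/mol at ωB97M-V/def2-TZVP//B3LYP-D3(BJ)/def2-SVP in the gas phase, in electronic energy with zero-point energy, above the separated molecules. Enthalpy comes in at a barrier of 19.7 kcal/mol at ωB97M-V/def2-TZVP//B3LYP-D3(BJ)/def2-SVP in the gas phase, in enthalpy, above the separated molecules. The free energy of activation is the free-energy difference between the saddle point and the starting point of the count, the quantity that enters a rate constant. Harmonic modes give a barrier of 33.0 kcal/mol at ωB97M-V/def2-TZVP//B3LYP-D3(BJ)/def2-SVP in the gas phase, in free energy (harmonic, 1 atm), above the separated molecules. Treating the low modes differently gives a barrier of 34.2 kcal/mol at ωB97M-V/def2-TZVP//B3LYP-D3(BJ)/def2-SVP in the gas phase, in free energy (low modes after Grimme, 1 atm), above the separated molecules. Changing the standard state brings a barrier of 31.1 kcal/mol at ωB97M-V/def2-TZVP//B3LYP-D3(BJ)/def2-SVP in the gas phase, in free energy (harmonic, 1 M), above the separated molecules. Its low-mode counterpart is a barrier of 32.3 kcal/mol at ωB97M-V/def2-TZVP//B3LYP-D3(BJ)/def2-SVP in the gas phase, in free energy (low modes after Grimme, 1 M), above the separated molecules.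

All of that counts from the separated molecules. The two partners also form a complex at the reactant end of the path, and that minimum is a starting point of its own. From there the step has a barrier of 25.4 kcal/mol at ωB97M-V/def2-TZVP//B3LYP-D3(BJ)/def2-SVP in the gas phase, in electronic energy, above the complex of the two partners. The low-mode free energy from the complex comes to a barrier of 27.5 kcal/mol at ωB97M-V/def2-TZVP//B3LYP-D3(BJ)/def2-SVP in the gas phase, in free energy (low modes after Grimme, 1 atm), above the complex of the two partners. Counted from the complex of the two partners the barrier in electronic energy at B3LYP-D3(BJ)/def2-SVP in the gas phase is 8.3 kcal/mol higher than counted from the separated molecules. The depth of the complex is no sharp number here: in a double-zeta basis close partners borrow each other's basis functions, and that lowers both the complex and the transition state by a few kcal/mol against the separated molecules.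

That leaves where the step leads. The step has a -32.5 kcal/mol reaction energy at ωB97M-V/def2-TZVP//B3LYP-D3(BJ)/def2-SVP in the gas phase, in electronic energy, between the separate, relaxed molecules of the two sides. The path has a -25.8 kcal/mol reaction energy at ωB97M-V/def2-TZVP//B3LYP-D3(BJ)/def2-SVP in the gas phase, in electronic energy, between the minima at the two ends of the path. The same path also has a -21.3 kcal/mol reaction energy at B3LYP-D3(BJ)/def2-SVP in the gas phase, in electronic energy, between the minima at the two ends of the path. The blind forecast of -25.0 kcal/mol for the reaction energy in electronic energy between the separate, relaxed molecules of the two sides at ωB97M-V/def2-TZVP//B3LYP-D3(BJ)/def2-SVP in the gas phase turned out 7.5 kcal/mol too high.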